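Take the ring of five atoms in which the bonds change, here in the reaction as drawn: `c1ccc([N+:2](=[CH2:1])[O-:3])cc1.FC(F)C[C:8]#[CH:6]>>FC(F)C[C:8]1=[CH:6][CH2:1][N:2](c2ccccc2)[O:3]1`. Three of the five, C1, N2 and O3, come from one partner; the other two, C6 and C8, come from the second. The step drawn here, read from left to right, is a 1,3-dipolar cycloaddition of a nitrone to an alkyne.

Check the drawing atom by atom. In `[CH2:1]=[N+:2]([O-:3])c1ccccc1`, C1 is a methylene end, double-bonded to N2, and N2 carries both O3 and the phenyl ring. In `[CH:6]#[C:8]CC(F)F`, C6 is the terminal carbon of the triple bond and holds one hydrogen, while C8 is the inner carbon and holds a two-carbon chain with two fluorines on its outer carbon. Two bonds form, C1-C6 and O3-C8. O3 goes to the carbon with the chain, and C1 goes to the carbon with the hydrogen. C1-N2 drops to a single bond. C6-C8 is drawn triple on the left of the arrow and double on the right. In `FC(F)C[C:8]1=[CH:6][CH2:1][N:2](c2ccccc2)[O:3]1`, the ring runs C1, N2, O3, C8, C6 and back to C1, with the phenyl ring still on N2 and the chain still on C8.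

A drawing settles which atoms are joined. Heights and places along the path come from the calculation. For the energies, unless something else is named, barriers are counted from the complex of the two partners and given in electronic energy, in the gas phase, at B3LYP-D3(BJ)/def2-SVP. For the bonds, bond orders are Wiberg bond orders in the IAO basis.

How far apart do C1 and C6 stand near the start of the stretch, and O3 and C8? The point at 2% of the stretch of the path in which the bonds change has an electronic energy at B3LYP-D3(BJ)/def2-SVP in the gas phase of 5.6 kcal/mol above the complex of the two partners, with 2.65 Å for C1-C6 (bond order 0.06), 2.59 Å for O3-C8 (0.05).

Where, then, does the transition state lie? The transition state lies at 36% of the stretch of the path in which the bonds change. How high is that saddle point? The calculation gives a 12.3 kcal/mol barrier above the complex of the two partners, in electronic energy at B3LYP-D3(BJ)/def2-SVP in the gas phase. Beside it stands a 14.9 kcal/mol barrier above the complex of the two partners, in electronic energy at ωB97M-V/def2-TZVP//B3LYP-D3(BJ)/def2-SVP in the gas phase. How far have the bond changes come at that point? Judged by how far the bond changes have come at the transition state, 29% on average (under 40% early, over 60% late), the transition state is early; the per cent of the stretch says where it lies on the way, which is another measure. The path runs in one stage.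

Turn again to C1 and C6, and to O3 and C8. What do these two pairs of atoms show towards the close of the stretch? The point at 97% of the stretch of the path in which the bonds change has an electronic energy at B3LYP-D3(BJ)/def2-SVP in the gas phase of 38.1 kcal/mol below the complex of the two partners, with 1.54 Å for C1-C6 (bond order 0.99), 1.48 Å for O3-C8 (0.94). From the point at 97% of that stretch the energy has 8.5 kcal/mol yet to fall to the minimum at the product end of the path. The step has a -46.6 kcal/mol reaction energy between the minima at the two ends of the path, in electronic energy at B3LYP-D3(BJ)/def2-SVP in the gas phase.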